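`C[N+:8](=[CH2:4])[C-:9](C#N)[CH:6]=[O:7]`

A: What does an isobutyl group on C6 do to the barrier of this ring closure?

B: Draw the two reactions.

A: The hydrogen member is `C[N+:8](=[CH2:4])[C-:9](C#N)[CH:6]=[O:7]>>C[N:8]1[CH2:4][O:7][CH:6]=[C:9]1C#N`, and the isobutyl member is `CC(C)C[C:6]([C-:9](C#N)[N+:8](C)=[CH2:4])=[O:7]>>CC(C)C[C:6]1=[C:9](C#N)[N:8](C)[CH2:4][O:7]1`.

B: Read the reactant for me.

A: C4 is the methylene end on N8, and O7 is the carbonyl oxygen on C6. C9 stands between N8 and C6 and carries the cyano group. The drawn product has a five-membered ring.

B: Which bonds change?

A: C4-O7 forms, and that closes the ring. C9-C6 rises to a double bond. N8-C4 drops to a single bond. C6-O7 drops to a single bond as well.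

B: And the varied group?

A: It stands directly on C6, a reacting atom. Two of the changing bonds, C9-C6 and C6-O7, end there. Hydrogen sits on C6 in one member and isobutyl in the other. Nothing else differs.

B: Then three questions are open. Does the barrier move, and in which direction? Does the new bond look different at the two saddle points? Where does each step end?

A: Energies come with one convention: unless something else is named, an energy here is an electronic energy at ωB97M-V/def2-TZVP on geometries from B3LYP-D3(BJ)/def2-SVP in the gas phase, and a barrier is counted from the reactant at its lowest located minimum. In the calculation, from the hydrogen member to the isobutyl member the barrier in electronic energy above the reactant at its lowest located minimum at ωB97M-V/def2-TZVP//B3LYP-D3(BJ)/def2-SVP in the gas phase goes down by 1.3 kcal/mol, from 8.6 kcal/mol to 7.3 kcal/mol.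

B: Start with C4-O7, the bond that closes the ring. How long is it at each saddle point?

A: In the optimised structures, C4-O7 at the transition state of the isobutyl member, 2.05 Å, is longer than that bond at the transition state of the hydrogen member, 2.01 Å.

B: That is a distance. How far has the bond come in terms of bonding?

A: Bond orders are Wiberg bond orders in the IAO basis, at B3LYP-D3(BJ)/def2-SVP. For the new bond, the share of its change in bond order that C4-O7 has made at the transition state of the hydrogen member, 36%, and that at the transition state of the isobutyl member, 33%, are about the same.

B: Where do the saddle points lie along the path?

A: The transition state is early in both members.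

B: And where does each step end?

A: At the product side, the reaction energy in electronic energy between the separate, relaxed molecules of the two sides at ωB97M-V/def2-TZVP//B3LYP-D3(BJ)/def2-SVP in the gas phase for the isobutyl member, -9.8 kcal/mol, is lower than that for the hydrogen member, -7.3 kcal/mol.

B: What do the barriers look like on the method used for the geometries?

A: There, the barrier in electronic energy above the reactant at its lowest located minimum at B3LYP-D3(BJ)/def2-SVP in the gas phase for the hydrogen member, 11.1 kcal/mol, is higher than that for the isobutyl member, 9.2 kcal/mol.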